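Question: follow the step `CS[C:5](=[S:9])[O:8][CH2:2]/[CH:4]=[CH:3]/F>>CS[C:5]([S:9][C@H:3](F)[CH:4]=[CH2:2])=[O:8]` along its path from the reactant end to the product end and state its barrier.

S9-C3 has to form and O8-C2 has to break. In the reactant, O8 links C5 to the methylene carbon C2, and C2 is joined to C4. C4 is joined by a double bond to C3, which carries the fluorine. S9 is doubly bonded to C5, and C5 also carries a sulfur atom with a methyl group on it. That methyl-bearing sulfur stays on C5 in the product, and the fluorine stays on C3. Reading the product side, C5-O8 rises to a double bond and S9-C5 drops to a single bond. At the other end of the chain, C2-C4 rises to a double bond and C4-C3 drops to a single bond. C3 ends up joined to S9, to C4, to the fluorine and to one hydrogen, and C2 is now a terminal methylene end. As drawn, from left to right, this step is a [3,3] rearrangement of an O-allylic thiono compound to the S-allylic thiolo compound, drawn as one step. At the transition state the reacting atoms S9, C5, O8, C2, C4 and C3 form a ring of six atoms, in the boat form.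

To follow the path in numbers, two conventions are needed. As to energies, unless something else is named, an energy here is an electronic energy at B3LYP-D3(BJ)/def2-SVP in the gas phase and a barrier is counted from the minimum at the reactant end of the path. The bond orders are of Wiberg's kind, in the IAO basis.

Look at S9-C3 and O8-C2 at the opening of the stretch: the point at 3% of the stretch of the path in which the bonds change has an electronic energy at B3LYP-D3(BJ)/def2-SVP in the gas phase of 15.0 kcal/mol above the minimum at the reactant end of the path, with 2.78 Å for S9-C3 (bond order 0.05), 1.52 Å for O8-C2 (0.82).

Where does the transition state lie? The transition state lies at 38% of the stretch of the path in which the bonds change. How high does the path stand at that saddle point? The calculation gives a barrier that comes to 25.5 kcal/mol above the minimum at the reactant end of the path, in electronic energy at B3LYP-D3(BJ)/def2-SVP in the gas phase. Beside it stands a barrier that comes to 30.7 kcal/mol above the minimum at the reactant end of the path, in electronic energy at ωB97M-V/def2-TZVP//B3LYP-D3(BJ)/def2-SVP in the gas phase.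

How far have the bond changes come at the saddle point? Judged by how far the bond changes have come at the transition state, 46% on average (under 40% early, over 60% late), the transition state is central; the per cent of the stretch says where it lies on the way, which is another measure. Which of the two drawn bonds has come further there? At the transition state, O8-C2 is further along than S9-C3.

Do S9-C3 and O8-C2 change together or one after the other? Along the path S9-C3 lags behind O8-C2. At what point has each of them made half of its change? O8-C2 has made half of its change by 32% of the stretch of the path in which the bonds change, and S9-C3 has made half of its change by 52% of that stretch. Along the path the bonds change in one stage.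

Turn again to S9-C3 and O8-C2 on the far side of the saddle point: the point at 76% of the stretch of the path in which the bonds change has an electronic energy at B3LYP-D3(BJ)/def2-SVP in the gas phase of 16.9 kcal/mol above the minimum at the reactant end of the path, with 2.24 Å for S9-C3 (bond order 0.70), 2.36 Å for O8-C2 (0.06).

At 76% of that stretch the path is not yet at its end: the energy there lies 22.8 kcal/mol above the minimum at the product end of the path. The calculation finds a reaction energy that comes to -5.9 kcal/mol between the minima at the two ends of the path, in electronic energy at B3LYP-D3(BJ)/def2-SVP in the gas phase.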